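Student: People quote several different barriers for one and the same saddle point, so which number is "the barrier" of this step?

Tutor: Take the ring of six atoms in which the bonds change, and read it off the reaction as drawn: `CO[c:7]1[cH:4][cH:5]o[cH:2]1.CC(=O)OC[CH:3]=[O:1]>>CO[C:7]1=[CH:4][C@H:5]2O[C@@H:2]1[C@H:3](COC(C)=O)[O:1]2`. Going round, the ring runs C2, C7, C4, C5, O1, C3. As drawn, from left to right, this step is a hetero-Diels-Alder reaction of a diene with a heterodienophile. The four carbons C2, C7, C4 and C5 belong to the diene, with the methoxy group on C7. C3 and O1 are the carbonyl pair of the aldehyde, and the ester group of that partner stays outside the ring. Two bonds form, C2-C3 and C5-O1. C3-O1 drops to a single bond, as do C2-C7 and C4-C5, while C7-C4 rises to a double bond. The ring oxygen of the diene stays bonded to C2 and C5, and in the product it bridges them. The transition state is exo.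

Now the questions. How high does this saddle point stand above the two molecules? What happens to that height when the kind of energy changes, and what happens when the method changes?

We need a convention: unless something else is named, barriers are counted from the separated molecules and given in electronic energy, in the gas phase, at ωB97M-V/def2-TZVP//B3LYP-D3(BJ)/def2-SVP. On that footing, the calculation gives an 18.1 kcal/mol barrier above the separated molecules, in electronic energy at ωB97M-V/def2-TZVP//B3LYP-D3(BJ)/def2-SVP in the gas phase.

Let us go from one kind of energy to the next. Adding the zero-point term brings a 20.1 kcal/mol barrier above the separated molecules, in electronic energy with zero-point energy at ωB97M-V/def2-TZVP//B3LYP-D3(BJ)/def2-SVP in the gas phase. Enthalpy comes next, with a 19.4 kcal/mol barrier above the separated molecules, in enthalpy at ωB97M-V/def2-TZVP//B3LYP-D3(BJ)/def2-SVP in the gas phase. The step to free energy brings a 33.5 kcal/mol barrier above the separated molecules, in free energy (harmonic, 1 atm) at ωB97M-V/def2-TZVP//B3LYP-D3(BJ)/def2-SVP in the gas phase. Treating the low modes differently gives a 34.2 kcal/mol barrier above the separated molecules, in free energy (low modes after Grimme, 1 atm) at ωB97M-V/def2-TZVP//B3LYP-D3(BJ)/def2-SVP in the gas phase.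

One further choice remains. A standard state names the reference condition at which every species is counted, a fixed concentration for anything dissolved and a fixed pressure for a gas. With the harmonic treatment, the molar standard state gives a 31.6 kcal/mol barrier above the separated molecules, in free energy (harmonic, 1 M) at ωB97M-V/def2-TZVP//B3LYP-D3(BJ)/def2-SVP in the gas phase. The Grimme treatment gives a 32.3 kcal/mol barrier above the separated molecules, in free energy (low modes after Grimme, 1 M) at ωB97M-V/def2-TZVP//B3LYP-D3(BJ)/def2-SVP in the gas phase.

Now keep the geometries and change the method. Side by side, one set of structures, the saddle point and the minima on both sides as optimised at B3LYP-D3(BJ)/def2-SVP, gives a barrier in electronic energy above the separated molecules in the gas phase of 15.8 kcal/mol at B3LYP-D3(BJ)/def2-SVP, 15.8 kcal/mol at M06-2X/6-31G(d), 19.7 kcal/mol at M06-2X/def2-TZVP and 18.1 kcal/mol at ωB97M-V/def2-TZVP. Measured from the geometry's own method, in electronic energy in the gas phase, the change from B3LYP-D3(BJ)/def2-SVP to M06-2X/6-31G(d)//B3LYP-D3(BJ)/def2-SVP moves the barrier, counted from the separated molecules, by 0.0 kcal/mol: the two values count as about the same. For the other basis, in electronic energy in the gas phase, the change from B3LYP-D3(BJ)/def2-SVP to M06-2X/def2-TZVP//B3LYP-D3(BJ)/def2-SVP raises the barrier, counted from the separated molecules, by 3.9 kcal/mol.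

Where does the step lead?

The step has a 1.7 kcal/mol reaction energy between the minima at the two ends of the path, in electronic energy at ωB97M-V/def2-TZVP//B3LYP-D3(BJ)/def2-SVP in the gas phase.

It also has a 7.4 kcal/mol reaction energy between the minima at the two ends of the path, in electronic energy at B3LYP-D3(BJ)/def2-SVP in the gas phase.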